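In the starting ring `COC(OC)[C:8]1=[CH:1][CH2:5][N:3]=[N:2][CH2:9]1`, a dimethoxymethyl group stands on C8, one of the two alkene carbons; its own carbon bears one hydrogen and two methoxy groups. C8 itself carries no hydrogen, and its partner in the ring double bond, C1, carries one. The two carbons that hold the nitrogens, C5 and C9, are both methylene carbons. C8 is bonded directly to C9, whereas C1 stands between C8 and C5, and the substituted carbon therefore lies next to one reacting carbon and one atom removed from the other. The ring has six atoms, and its two nitrogens, N2 and N3, are joined by a double bond. Drawn with its labels, the step is `COC(OC)[C:8]1=[CH:1][CH2:5][N:3]=[N:2][CH2:9]1>>COC(OC)[C:8]([CH:1]=[CH2:5])=[CH2:9].[N:3]#[N:2]`. As drawn, from left to right, this step is a retro-Diels-Alder loss of dinitrogen from a 3,6-dihydropyridazine to a diene. The product side holds two molecules: the open-chain diene `[CH2:5]=[CH:1][C:8](=[CH2:9])C(OC)OC` and dinitrogen `[N:3]#[N:2]`. C5-N3 and C9-N2 break. No pair of atoms is newly bonded; the new features of the product side are bond orders between atoms already joined. C5-C1 rises to a double bond, and C8-C9 rises to a double bond. C1-C8 drops to a single bond, and N2-N3 rises to a triple bond. Both levels are run on one set of geometries, from B3LYP-D3(BJ)/def2-SVP; by reaction energy is meant the difference between the separate, relaxed molecules of the two sides; electronic energies in the gas phase are used throughout. This step's reaction energy is -28.7 kcal/mol at B3LYP-D3(BJ)/def2-SVP and -33.8 kcal/mol at ωB97M-V/def2-TZVP; that is a shift of -5.1 kcal/mol. Over 345 counted steps of this class, the same change of level shifts the reaction energy by -5.0 kcal/mol in the median, by -6.5 kcal/mol to -3.4 kcal/mol in eight of ten; this step, one of those counted, lies inside that span. On a further step of the class, take 5.0 kcal/mol off the value at B3LYP-D3(BJ)/def2-SVP, and the result estimates its reaction energy at ωB97M-V/def2-TZVP, with a margin of 1.6 kcal/mol, that span's farthest reach from its median; such a margin covers the move from one level to the other and says nothing of the error left at the second. On this step: -28.7 kcal/mol less 5.0 kcal/mol gives -33.7 kcal/mol; the value computed at ωB97M-V/def2-TZVP is -33.8 kcal/mol, a gap of 0.1 kcal/mol, inside the margin.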